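`COc1cccc(/[CH:3]=[CH:9]\[CH2:7][O:1][C:6]#[N:4])c1`

N4-C3 forms and O1-C7 breaks in the reaction `COc1cccc(/[CH:3]=[CH:9]\[CH2:7][O:1][C:6]#[N:4])c1>>COc1cccc([C@@H:3]([CH:9]=[CH2:7])[N:4]=[C:6]=[O:1])c1`. The step drawn here, read from left to right, is a [3,3]-sigmatropic rearrangement of an allylic cyanate or thiocyanate to an isocyanate or isothiocyanate. The reactant is an allylic cyanate: C7 is a methylene carbon carrying O1, O1 is bonded to C6, and C6 ends in a triple bond to N4. C7 is also joined to C9, and C9 is joined by a double bond to C3, with the aryl group and C7 drawn cis across that double bond. The aryl group on C3 is a benzene ring with a methoxy group meta to the chain, and C3 and C9 each carry one hydrogen. The product is an allylic isocyanate. C9-C3 drops to a single bond and C7-C9 rises to a double bond, which makes C7 a terminal methylene. C6-O1 rises to a double bond, and N4-C6, triple on the reactant side, is double on the product side. C3 carries four different groups in the product: hydrogen, the aryl group, the vinyl group and N4, and it is drawn as a stereocentre. At the transition state the reacting atoms form a ring of six atoms. By reaction energy is meant the difference between the reactant and the product, each at its lowest located minimum; all energies are electronic energies in the gas phase; both levels are run on one set of geometries, from B3LYP-D3(BJ)/def2-SVP. This step's reaction energy is -26.1 kcal/mol at B3LYP-D3(BJ)/def2-SVP and -24.2 kcal/mol at ωB97M-V/def2-TZVP; the shift is +1.9 kcal/mol. Within the class, over 378 counted steps, the median shift is +5.6 kcal/mol and eight of ten fall between +2.3 kcal/mol and +8.8 kcal/mol; this step is among those counted and lies under that span. As to a further step of the class, add 5.6 kcal/mol to the value at B3LYP-D3(BJ)/def2-SVP, and the result estimates its reaction energy at ωB97M-V/def2-TZVP, with a margin of 3.3 kcal/mol, as far as that span reaches from the median; the margin tells how well the one level can stand in for the other in this class, not how accurate either is. Worked on this step, -26.1 kcal/mol plus 5.6 kcal/mol makes -20.5 kcal/mol; the calculation at ωB97M-V/def2-TZVP has -24.2 kcal/mol, 3.7 kcal/mol away, outside the margin.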